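Question: trace the step below from the reactant end of its path to the product end, and state how high its barrier is.

At the reactant end of the path every bond is as drawn in the two reactants, `C[N:9]=[N+:3]=[N-:4]` and `CS(=O)(=O)/[CH:1]=[CH:8]/C`. The step as drawn is `C[N:9]=[N+:3]=[N-:4].CS(=O)(=O)/[CH:1]=[CH:8]/C>>CS(=O)(=O)[C@@H:1]1[N:4]=[N:3][N:9](C)[C@H:8]1C`. As drawn, from left to right, this step is a 1,3-dipolar cycloaddition of an azide to an alkene.

The azide is an open chain of three nitrogens: N9 carries the methyl group, N3 in the middle carries the formal positive charge, and N4 at the end carries the formal negative charge. The alkene has two carbons joined by the double bond C8-C1: C1 carries the methylsulfonyl group, C8 carries a methyl group, and each of them has one hydrogen. The drawn product `C[C@H:8]1[C@H:1](S(C)(=O)=O)[N:4]=[N:3][N:9]1C` holds a five-membered ring. Its ring runs from C1 to N4, on to N3 and N9, then to C8 and back to C1. Two new bonds form, N9-C8 and N4-C1. N9 and N4 are the two ends of the chain, and each takes one alkene carbon, so N3 stays bound to nitrogen alone. Reading the two sides of the drawing, C8-C1 drops to a single bond and N9-N3 drops to a single bond. The methylsulfonyl group stays on C1, the methyl group stays on C8, and the other methyl group stays on N9.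

What follows is electronic energy at B3LYP-D3(BJ)/def2-SVP in the gas phase, with each barrier counted from the complex of the two partners, wherever nothing else is named. By bond order is meant the Wiberg bond order in the IAO basis, by charge the IAO charge. Along the path the bonds change in one stage.

Look at the pairs N9, C8 and N4, C1: the point at 23% of the stretch of the path in which the bonds change has an electronic energy at B3LYP-D3(BJ)/def2-SVP in the gas phase of 16.0 kcal/mol above the complex of the two partners, with 2.28 Å for N9-C8 (bond order 0.16), 2.44 Å for N4-C1 (0.13).

Where does the transition state lie? 43% of the stretch of the path in which the bonds change lies before the transition state.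

What lengths do N9-C8 and N4-C1 have at that place on the path? The point at 43% of the stretch of the path in which the bonds change has an electronic energy at B3LYP-D3(BJ)/def2-SVP in the gas phase of 19.5 kcal/mol above the complex of the two partners, with 2.07 Å for N9-C8 (bond order 0.37), 2.23 Å for N4-C1 (0.32).

How high does the transition state stand? The calculation gives a barrier of 19.5 kcal/mol in electronic energy above the complex of the two partners at B3LYP-D3(BJ)/def2-SVP in the gas phase. Right beside it stands a barrier of 22.6 kcal/mol in electronic energy above the complex of the two partners at ωB97M-V/def2-TZVP//B3LYP-D3(BJ)/def2-SVP in the gas phase.

Is the transition state early or late? Early or late is judged here by the bond orders: on average the two forming bonds have come 35% of their way at the transition state (early under 40%, late over 60%), which makes it early; the place on the way, in per cent of the stretch, is a second measure.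

Then N9-C8 and N4-C1 once more: the point at 97% of the stretch of the path in which the bonds change has an electronic energy at B3LYP-D3(BJ)/def2-SVP in the gas phase of 13.8 kcal/mol below the complex of the two partners, with 1.53 Å for N9-C8 (bond order 0.92), 1.62 Å for N4-C1 (0.92). At 97% of that stretch the path is not yet at its end: the energy there lies 8.7 kcal/mol above the minimum at the product end of the path. In the calculation the step has a reaction energy that comes to -22.5 kcal/mol in electronic energy between the minima at the two ends of the path at B3LYP-D3(BJ)/def2-SVP in the gas phase.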